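The forecaster saw the drawn structures, the list of bonds that change, the level, the medium and the question, and it saw no number of the calculation. The reaction as drawn is `COC(=O)[C:3]1([C:2](=O)[N:1]=[N+:5]=[N-:7])CC1>>COC(=O)[C:3]1([N:1]=[C:2]=O)CC1.[N:5]#[N:7]`. As drawn, from left to right, this step is a Curtius rearrangement. What does the drawing itself give? The ester group stands on a three-membered ring. That ring carbon is C3, and it also carries C2, whose other neighbours are an oxygen and N1. N1 starts a chain of three nitrogens that runs on through N5 to N7. On the right of the arrow, N1 is bonded to C3 and to C2, and N5 and N7 stand apart as a molecule of their own. So C3-N1 forms, C3-C2 breaks and N1-N5 breaks. What the drawing withholds is everything that has to be known next: how high the barrier stands, how long the changing bonds are at the saddle point, and how far each has come there.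

The forecaster reasoned that a cyclopropane carbon should migrate readily. Its bent ring bonds should be able to carry the partial positive charge expected on it as it bridges C2 and N1. The forecaster expected the ester group to pull the opposite way, and it reasoned that the two effects would partly cancel. It judged the loss of dinitrogen favourable, and it thought the loosening fragment should add entropy to the transition state. From these considerations the forecaster inferred one figure for the free-energy barrier. For the geometry the forecaster pictured N1-N5 stretched yet unbroken and C3-N1 still long. It reasoned that bond breaking and bond forming would both be partly advanced, with neither near completion. The forecaster concluded that the transition state should be central.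

Is there a saddle point at all? The calculation locates one with a single imaginary frequency of 557i cm-1. Which bonds carry that mode? Of the stretching of the three forming and breaking bonds in the imaginary mode, N1-N5 makes up 68%. Of the stretching of the three forming and breaking bonds in the imaginary mode, C3-N1 makes up 29%. Of the stretching of the three forming and breaking bonds in the imaginary mode, C3-C2 makes up 2%.

How high is that point? An energy needs its convention first: the level is ωB97M-V/def2-TZVP//B3LYP-D3(BJ)/def2-SVP in the gas phase and the energies are given in free energy (harmonic, 1 atm), unless something else is named; a barrier is counted from the minimum at the reactant end of the path. Keeping the structures of the saddle point and of the minima on both sides as B3LYP-D3(BJ)/def2-SVP gave them, the barrier in free energy (harmonic, 1 atm) above the minimum at the reactant end of the path in the gas phase is 33.7 kcal/mol at B3LYP-D3(BJ)/def2-SVP, 30.3 kcal/mol at M06-2X/6-31G(d), 33.1 kcal/mol at PBE0-D3(BJ)/def2-TZVP, 36.2 kcal/mol at ωB97X-D/def2-SVP and 25.2 kcal/mol at ωB97M-V/def2-TZVP. The blind forecast of 27.0 kcal/mol for the barrier in free energy (harmonic, 1 atm) above the minimum at the reactant end of the path at ωB97M-V/def2-TZVP//B3LYP-D3(BJ)/def2-SVP in the gas phase lies 1.8 kcal/mol over the calculated value and counts as a hit. What lies beyond the saddle point? The computed answer is a reaction energy in free energy (harmonic, 1 atm) between the minima at the two ends of the path at ωB97M-V/def2-TZVP//B3LYP-D3(BJ)/def2-SVP in the gas phase that comes to -61.3 kcal/mol. Does a continuum medium move the barrier? Going from the gas phase to a conductor-like polarizable continuum model of acetonitrile at B3LYP-D3(BJ)/def2-SVP, in electronic energy, lowers the barrier, counted from the reactant at its lowest located minimum, by 1.8 kcal/mol. Going from the gas phase to a conductor-like polarizable continuum model of toluene at B3LYP-D3(BJ)/def2-SVP, in electronic energy, moves the barrier, counted from the reactant at its lowest located minimum, by 1.0 kcal/mol, which counts as about the same.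

Now the geometry, one bond at a time. What length does N1-N5 reach? The path opens with N1-N5 at 1.24 Å at the reactant end of the path, and the optimised saddle point has N1-N5 at 1.80 Å at the transition state. The forecast of 1.58 Å for N1-N5 is 0.22 Å shorter than the calculated value. What of the new bond? The path ends with C3-N1 at 1.41 Å at the product end of the path, and the saddle point has C3-N1 at 2.13 Å at the transition state. The forecast of 2.05 Å for C3-N1 is 0.08 Å shorter than the calculated value and counts as a hit. The remaining bond needs checking as well: the path opens with C3-C2 at 1.50 Å at the reactant end of the path, and the saddle point has C3-C2 at 1.58 Å at the transition state.

Lengths of different bonds cannot be set side by side directly, so a common measure comes next. By bond order is meant the Wiberg bond order in the IAO basis, by charge the IAO charge, at B3LYP-D3(BJ)/def2-SVP. The saddle point has an N1-N5 bond order of 0.48 at the transition state, beside a C3-N1 bond order of 0.18 and a C3-C2 bond order of 0.77. How far has each bond come? N1-N5 has covered 67% of the way to its product bond order. Next to it, C3-N1 has covered 17% of the way to its product bond order. For the remaining bond, C3-C2 has covered 21% of the way to its product bond order. The three forming and breaking bonds have made 35% of their change in bond order on average, and the structure has a synchronicity of 0.54 at the transition state. What of the sequence along the path? Along the path the bonds change in one stage, along the path C3-N1 lags behind N1-N5, and along the path C3-C2 and C3-N1 change together. That leaves the look of the transition state: the blind forecast that the transition state would be central does not hold: this is an early transition state.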